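`CC/[CH:6]=[N+:1](\C)[CH2-:9].CC[C:4]#[CH:5]`

One group differs between these two reactions: the substituent on C6 is an ethyl group in one and an acetyl group in the other. The ethyl member is drawn as `CC/[CH:6]=[N+:1](\C)[CH2-:9].CC[C:4]#[CH:5]>>CC[C@@H:6]1[N:1](C)[CH2:9][CH:5]=[C:4]1CC`, and the acetyl member as `C/[N+:1]([CH2-:9])=[CH:6]\[C:3](C)=O.CC[C:4]#[CH:5]>>CC[C:4]1=[CH:5][CH2:9][N:1](C)[C@H:6]1[C:3](C)=O`. Everything else stays as it is: the same alkyne partner `C#CCC`, the same methyl group on N1, the same methylene end C9.

Where does the change sit? C6 is itself a reacting atom. It gains a bond to C4, while C9, at the other end of the chain C6, N1, C9, gains a bond to C5. The two drawn products each hold a ring of five atoms. The group therefore stands on an atom that gains a bond, and C9 lies two bonds away from that atom.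

What has to be known? Does the change touch the barrier at all, and in which direction? If it does, is the difference to be found at C6-C4, the bond on the changed atom, or also at C9-C5, two bonds off? Do the charges on the reacting atoms differ? And how does each step end?

The height of the barrier comes before anything else. Unless something else is named, an energy here is an electronic energy at ωB97M-V/def2-TZVP on geometries from B3LYP-D3(BJ)/def2-SVP in the gas phase and a barrier is counted from the separated molecules. For this pair, going from the acetyl member to the ethyl member lowers the barrier in electronic energy above the separated molecules at ωB97M-V/def2-TZVP//B3LYP-D3(BJ)/def2-SVP in the gas phase by 6.6 kcal/mol, from 5.4 kcal/mol to -1.2 kcal/mol.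

What has to be looked at next is the transition state of each member, and the terms need fixing for that: by bond order is meant the Wiberg bond order in the IAO basis, by charge the IAO charge, at B3LYP-D3(BJ)/def2-SVP. Where on the path do the two saddle points stand? In the calculation, the transition state is early in both members.

The group sits on C6. The bond to ask about next is C6-C4. Does its progress differ between the members? Here the two members are about the same in the share of its change in bond order that C6-C4 has made and the charge on C5, all at the transition state.

The other new bond is C9-C5, at the end of the chain away from the group. How far has it come in each member? Here the members part: the share of its change in bond order that C9-C5 has made at the transition state of the acetyl member, 29%, is larger than that at the transition state of the ethyl member, 16%. And how do the two new bonds stand to each other within the ethyl member? At the transition state of the ethyl member, C9-C5 and C6-C4 are about equally far along.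

Do the atoms that receive the new bonds differ as well? On the changed atom, the charge on C6 at the transition state of the ethyl member, -0.16 e, is more positive than that at the transition state of the acetyl member, -0.19 e. At the other end of the chain, the charge on C9 at the transition state of the ethyl member, -0.32 e, is more negative than that at the transition state of the acetyl member, -0.20 e. On the partner, the charge on C4 at the transition state of the ethyl member, -0.07 e, is more negative than that at the transition state of the acetyl member, -0.04 e.

Where does each step end? At the product end, the reaction energy in electronic energy between the separate, relaxed molecules of the two sides at ωB97M-V/def2-TZVP//B3LYP-D3(BJ)/def2-SVP in the gas phase for the ethyl member, -91.1 kcal/mol, is lower than that for the acetyl member, -75.4 kcal/mol.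

Does the share of C9-C5 go along with the barrier in this pair?

In this pair the lower barrier in electronic energy above the separated molecules at ωB97M-V/def2-TZVP//B3LYP-D3(BJ)/def2-SVP in the gas phase goes with the smaller share of its change in bond order that C9-C5 has made at the transition state.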